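What hangs on the atoms that react can be read straight off the drawing: `C=C[C:3]#[N+:9][O-:5].CO[C:8]1=[CH:7]CCC1=O>>C=C[C:3]1=[N:9][O:5][C@@H:7]2CCC(=O)[C@:8]12OC`. As drawn, from left to right, this step is a 1,3-dipolar cycloaddition of a nitrile oxide to an alkene. The nitrile oxide is `C=C[C:3]#[N+:9][O-:5]`, a short open chain with a vinyl group on C3. C3 is joined by a triple bond to N9, which carries the formal positive charge, and N9 holds O5, which carries the formal negative charge. The alkene is `CO[C:8]1=[CH:7]CCC1=O`, a five-membered carbon ring that contains a ketone. Its double bond runs between C8 and C7. C8 carries a methoxy group and stands directly beside the ketone carbon, with no hydrogen of its own. C7 carries one hydrogen and a ring methylene group. The two ends of the alkene are therefore different as drawn, and the drawing says which end meets which atom of the nitrile oxide. C3-C8 forms, joining the nitrile oxide carbon to the methoxy-bearing carbon. O5-C7 forms, joining the oxygen to the carbon with the hydrogen. C3-N9, drawn triple in the reactant, is drawn double in the product, and C8-C7 drops to a single bond. The product, `C=C[C:3]1=[N:9][O:5][C@@H:7]2CCC(=O)[C@:8]12OC`, has a new five-membered ring of C3, N9, O5, C7 and C8, fused to the carbon ring along C8-C7. In it C8 bears the methoxy group and has lost its hydrogen-free alkene character to become a carbon with four single bonds, C7 bears O5 and its hydrogen, and C3 keeps the vinyl group. The formal charges are gone, and the ketone and the vinyl group are drawn unchanged. Geometries from B3LYP-D3(BJ)/def2-SVP; on them electronic energies in the gas phase, barriers from the separated molecules. Between B3LYP-D3(BJ)/def2-SVP and B3LYP-D3(BJ)/def2-TZVP this step's barrier moves by +4.1 kcal/mol: from 10.0 kcal/mol to 14.1 kcal/mol. Of its class 1,453 steps are computed alike: for them that move has a median of +2.9 kcal/mol, and eight of ten lie between +2.1 kcal/mol and +4.0 kcal/mol: this step lies over the upper end of that span. Add the class's median to a barrier at B3LYP-D3(BJ)/def2-SVP: in eight of ten or more of these steps the sum lay within 1.1 kcal/mol of the barrier at B3LYP-D3(BJ)/def2-TZVP; on a next step of the class allow for as much. On this step itself 10.0 kcal/mol with the median added gives 12.9 kcal/mol, 1.2 kcal/mol from the 14.1 kcal/mol at B3LYP-D3(BJ)/def2-TZVP: outside that allowance.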